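The step as drawn is `COC(=O)[c:2]1nc[cH:1][n:5][n:4]1.COCC[C:9]#[CH:8]>>COCC[c:9]1[cH:1]cn[c:2](C(=O)OC)[cH:8]1.[N:5]#[N:4]`. In the six-membered ring of `COC(=O)[c:2]1nc[cH:1][n:5][n:4]1`, C2 carries the methyl ester group and is bonded to N4 and to the third ring nitrogen. C1 carries a hydrogen and is bonded to N5 and to a ring carbon that also carries a hydrogen. In `[CH:8]#[C:9]CCOC`, C9 carries a two-carbon chain that ends in a methoxy group, and C8 carries a hydrogen. Two bonds form, C2-C8 and C1-C9, and two break, C2-N4 and N5-C1. The atoms N4 and N5 leave as `N#N`, and the six-membered ring of `COCC[c:9]1[cH:1]cn[c:2](C(=O)OC)[cH:8]1` holds the ester group on C2 and the chain on C9, with C8 standing between these two carbons.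

The step drawn here, read from left to right, is a Diels-Alder reaction of a triazine or pyridazine with an alkyne in which dinitrogen leaves in the same kinetic step. From the saddle point the path followed at this level leads down to the aromatic ring and dinitrogen and passes the bicyclic adduct's geometry without stopping at a minimum.

The saddle point and the minima on both sides were optimised at B3LYP-D3(BJ)/def2-SVP, and each further level discussed here is a single point on those structures. How high is the barrier for this step, what reaction energy goes with it, and by how much do these numbers differ from level to level? Here the level is B3LYP-D3(BJ)/def2-SVP in the gas phase, energies are told in electronic energy and a barrier is measured from the separated molecules, save where something else is named. For the barrier, the calculation gives a 19.1 kcal/mol barrier above the separated molecules, in electronic energy at B3LYP-D3(BJ)/def2-SVP in the gas phase. The two sides of the step are separated by a -105.6 kcal/mol reaction energy between the separate, relaxed molecules of the two sides, in electronic energy at B3LYP-D3(BJ)/def2-SVP in the gas phase.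

Next in the series is a single point on the same structures. This single point yields a 21.7 kcal/mol barrier above the separated molecules, in electronic energy at M06-2X/6-311+G(d,p)//B3LYP-D3(BJ)/def2-SVP in the gas phase. For the two sides of the step, it yields a -105.9 kcal/mol reaction energy between the separate, relaxed molecules of the two sides, in electronic energy at M06-2X/6-311+G(d,p)//B3LYP-D3(BJ)/def2-SVP in the gas phase. In electronic energy in the gas phase, the change from B3LYP-D3(BJ)/def2-SVP to M06-2X/6-311+G(d,p)//B3LYP-D3(BJ)/def2-SVP raises the barrier, counted from the separated molecules, by 2.6 kcal/mol.

A last single point on the same structures remains. The saddle point now stands at a 23.7 kcal/mol barrier above the separated molecules, in electronic energy at M06-2X/def2-TZVP//B3LYP-D3(BJ)/def2-SVP in the gas phase. The computed step carries a -105.4 kcal/mol reaction energy between the separate, relaxed molecules of the two sides, in electronic energy at M06-2X/def2-TZVP//B3LYP-D3(BJ)/def2-SVP in the gas phase. In electronic energy in the gas phase, the change from B3LYP-D3(BJ)/def2-SVP to M06-2X/def2-TZVP//B3LYP-D3(BJ)/def2-SVP raises the barrier, counted from the separated molecules, by 4.6 kcal/mol.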